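Bonds to track in `CCOC(C)(C)[CH:9]=[O+:6][BH3-:8]>>CCOC(C)(C)[CH2:9][O:6][BH2:8]`: H8-C9 forms and B8-H8 breaks. The step drawn here, read from left to right, is a hydride shift from boron to carbon in the Lewis adduct of a borane and a carbonyl compound. On the left stands one molecule, an aldehyde whose oxygen O6 is bonded to boron B8. B8 carries three hydrogens, H8 among them, and a formal negative charge; O6 carries a formal positive charge, and the two charges cancel in the neutral adduct. C9, the carbonyl carbon, has a double bond to O6, one hydrogen of its own, and a bond to a carbon bearing two methyl groups and an ethoxy group. On the right stands one neutral molecule with no formal charges. C9 now has two hydrogens, the former H8 being one of them, and C9-O6 drops to a single bond. O6 links C9 to B8, and the partners of B8 are O6 and two hydrogens. All energies are electronic energies in the gas phase; one set of geometries, optimised at B3LYP-D3(BJ)/def2-SVP, serves both levels; a reaction energy is the difference between the reactant and the product, each at its lowest located minimum. At M06-2X/def2-TZVP this step's reaction energy is -41.0 kcal/mol; at ωB97M-V/def2-TZVP it is -38.6 kcal/mol, a shift of +2.4 kcal/mol. Among the 253 steps counted for this class, the median shift is +2.2 kcal/mol, with eight of ten between +1.8 kcal/mol and +2.6 kcal/mol; among those counted, this step lies inside that span. For a further step in this class, the estimate of the reaction energy at ωB97M-V/def2-TZVP is the value at M06-2X/def2-TZVP plus 2.2 kcal/mol, allowing 0.4 kcal/mol (how far that span reaches from its median); the margin is on the shift between the two levels alone, not on how accurate either level is. For this step the rule yields -41.0 kcal/mol plus 2.2 kcal/mol, that is -38.8 kcal/mol, where ωB97M-V/def2-TZVP gives -38.6 kcal/mol; the difference, 0.2 kcal/mol, is inside the margin.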